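`CC[C:7](=[O:9])[C@@:8](OC)([O-:1])[CH2:2]OC`

New bond C2-C7, lost bond C8-C2: those are the two drawn changes in `CC[C:7](=[O:9])[C@@:8](OC)([O-:1])[CH2:2]OC>>CC[C@@:7]([O-:9])([C:8](OC)=[O:1])[CH2:2]OC`. As drawn, from left to right, this step is a 1,2-shift of a carbon group in the alkoxide adduct of an aliphatic 1,2-diketone, the migration step of the benzilic ester rearrangement. Reading the left side, C8 carries the methoxy oxygen, the anionic oxygen O1 and the methylene carbon C2, and it is joined to the ketone carbon C7, which bears the ethyl group and O9. So the methylene carbon moves across to the neighbouring carbon and takes its own methoxy group along. O1-C8 rises to a double bond, and C8 ends up as the carbon of an ester group. C7-O9 drops to a single bond, and on the right side the formal negative charge stands on O9.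

What stays open? How high does the saddle point stand above the reactant? How much does that figure move when the same geometries are scored at other levels? And where does the step land relative to where it began?

Note to self: one saddle point can carry several barrier figures, all correct, so I need to pin down what mine means. As the convention for these notes, unless something else is named, an energy here is an electronic energy at ωB97M-V/def2-TZVP on geometries from B3LYP-D3(BJ)/ma-def2-SVP (with p functions on hydrogen) in a conductor-like polarizable continuum model of water and a barrier is counted from the reactant at its lowest located minimum; the geometries were optimised in that medium too. The migration costs a 26.0 kcal/mol barrier in electronic energy above the reactant at its lowest located minimum at ωB97M-V/def2-TZVP//B3LYP-D3(BJ)/ma-def2-SVP (with p functions on hydrogen) in a conductor-like polarizable continuum model of water.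

Now the same structures, scored again with other functionals. With the saddle point and the minima on both sides kept as optimised at B3LYP-D3(BJ)/ma-def2-SVP (with p functions on hydrogen), the barrier in electronic energy above the reactant at its lowest located minimum in a conductor-like polarizable continuum model of water comes to 21.8 kcal/mol at B3LYP-D3(BJ)/ma-def2-SVP (with p functions on hydrogen), 20.6 kcal/mol at B3LYP-D3(BJ)/def2-TZVP, 24.7 kcal/mol at M06-2X/def2-TZVP, 24.5 kcal/mol at ωB97X-D/def2-TZVP and 26.0 kcal/mol at ωB97M-V/def2-TZVP.

Last, where the step leads. The step ends with a -9.6 kcal/mol reaction energy in electronic energy between the minima at the two ends of the path at ωB97M-V/def2-TZVP//B3LYP-D3(BJ)/ma-def2-SVP (with p functions on hydrogen) in a conductor-like polarizable continuum model of water. The same path carries a -8.7 kcal/mol reaction energy in electronic energy between the minima at the two ends of the path at B3LYP-D3(BJ)/ma-def2-SVP (with p functions on hydrogen) in a conductor-like polarizable continuum model of water.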